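Trust nothing yet but the drawing. At the reactant end of the path stand two separate molecules, and the whole step reads `CC(=O)[CH:4]=[N+:2]=[N-:9].C1COC([C:7]#[N:1])O1>>CC(=O)[C@H:4]1[N:2]=[N:9][N:1]=[C:7]1C1OCCO1`. Take them one at a time. In `CC(=O)[CH:4]=[N+:2]=[N-:9]` C4 carries one hydrogen and a carbonyl group, and it is double-bonded to N2, which bears the formal positive charge; N2 is double-bonded in turn to N9, which bears the formal negative charge. In `C1COC([C:7]#[N:1])O1` C7 is triple-bonded to N1, and C7 stands on the ring carbon between the two oxygens of a five-membered ring. That ring is a bystander in the drawing: it appears unchanged on the right.

The step drawn here, read from left to right, is a 1,3-dipolar cycloaddition of a diazo compound to a nitrile.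

Now compare the two sides atom by atom. On the right, C4 is bonded to C7 and N9 is bonded to N1, and neither link exists on the left: C4-C7 forms, N9-N1 forms, and these are the two new bonds. C4-N2 drops to a single bond. C7-N1 is drawn triple on the left and double on the right. The carbonyl group stays on C4, and the oxygen ring stays on C7. Read round the new ring: C4, N2, N9, N1, C7, and back to C4.

Before any number, the terms. Barriers are counted from the complex of the two partners; unless something else is named they are given in electronic energy, in the gas phase, at B3LYP-D3(BJ)/def2-SVP. By bond order is meant the Wiberg bond order in the IAO basis, by charge the IAO charge.

How far does C4 stand from C7 at the start of the stretch in which the bonds change, and N9 from N1? 2% into the stretch of the path in which the bonds change, the electronic energy at B3LYP-D3(BJ)/def2-SVP in the gas phase stands at 13.7 kcal/mol above the complex of the two partners; C4-C7 is 2.48 Å long (bond order 0.07), N9-N1 is 2.57 Å long (0.04).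

C4, C7, N9 and N1 are the atoms to keep watching. Where on that stretch does the transition state lie? The transition state comes at 40% of the stretch of the path in which the bonds change.

How high is it? The calculation finds a barrier in electronic energy above the complex of the two partners at B3LYP-D3(BJ)/def2-SVP in the gas phase that comes to 26.1 kcal/mol. Beside it stands a barrier in electronic energy above the complex of the two partners at ωB97M-V/def2-TZVP//B3LYP-D3(BJ)/def2-SVP in the gas phase that comes to 27.9 kcal/mol.

How much of their change in bond order have C4-C7 and N9-N1 made at the transition state? The two forming bonds have made 37% of their change in bond order at the transition state, on average: by that measure (under 40% early, over 60% late) it is early; where it lies on the way, in per cent of the stretch, is another measure. The path has a single stage.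

Go back to C4-C7 and N9-N1 once more: what lengths do they have at the close of the stretch? 98% into the stretch of the path in which the bonds change, the electronic energy at B3LYP-D3(BJ)/def2-SVP in the gas phase stands at 6.5 kcal/mol above the complex of the two partners; C4-C7 is 1.51 Å long (bond order 0.96), N9-N1 is 1.55 Å long (0.95). At 98% of that stretch the path is not yet at its end: the energy there lies 4.1 kcal/mol above the minimum at the product end of the path. The calculation gives a reaction energy of 2.4 kcal/mol in electronic energy between the minima at the two ends of the path at B3LYP-D3(BJ)/def2-SVP in the gas phase. With the geometries unchanged, a better level, ωB97M-V/def2-TZVP, gives this step a reaction energy of -2.8 kcal/mol. Whether the step is uphill or downhill therefore depends on the level.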